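`C/[N+:4]([CH2-:7])=[CH:1]/[C:9](C)=[O:8].CO[C:6]#[CH:3]>>CO[C:6]1=[CH:3][C@H:1]([C:9](C)=[O:8])[N:4](C)[CH2:7]1`

`C/[N+:4]([CH2-:7])=[CH:1]/[C:9](C)=O.c1ccc([C:6]#[CH:3])nc1>>C[N:4]1[CH2:7][C:6](c2ccccn2)=[CH:3][C@@H:1]1[C:9](C)=O`

One class holds both reactions shown: taken from left to right as drawn, either one is a 1,3-dipolar cycloaddition of an azomethine ylide to an alkyne.

The single change between the two reactions is the group on C6: in the methoxy member a methoxy group, bound through its oxygen, and in the 2-pyridyl member a 2-pyridyl group, bound through the ring carbon next to the ring nitrogen. Each left-hand side holds two molecules. One is the same ylide in both reactions: N4 bears a formal positive charge and a double bond to C1, the methylene end C7 bears a formal negative charge, and C1 carries an acetyl group. The other is a terminal alkyne, in which C3 bears a hydrogen atom and a triple bond to C6. Each right-hand side is one neutral molecule with a five-membered ring that holds one nitrogen atom. Its ring atoms are N4, C1, C3, C6 and C7. Two bonds stand on the right-hand side that the left-hand side lacks: C1-C3 and C7-C6. The triple bond between C3 and C6 is a double bond on the right-hand side, the carbon-nitrogen double bond of the ylide is a single bond there, and the two formal charges are gone. On the left-hand side the varied group sits on an alkyne carbon. On the right-hand side it sits on a ring carbon, bonded to C7 and double-bonded to C3. On both sides it stands directly on an atom whose bonds change.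

The structures of reactants and products were optimised once, at B3LYP-D3(BJ)/def2-SVP, and their harmonic frequencies come from that level too; only the kind of energy changes; level and medium stay B3LYP-D3(BJ)/def2-SVP and the gas phase; a reaction energy is, for both members, the difference between the separate, relaxed molecules of the two sides, left-hand side subtracted from right-hand side; lower means more negative or less positive, and a lower member is named only where the two differ by more than 1.0 kcal/mol; each free energy is that of ideal gases at 1 atm and 298.15 K; two molecules end as one in both reactions: translation and rotation are given up for vibration, a loss of entropy that the free energy counts and the electronic energy does not. Taken in electronic energy, the reaction energy is -78.8 kcal/mol in the methoxy member's case and -72.6 kcal/mol in the 2-pyridyl member's; the methoxy member's reaction energy is the lower of the two, by 6.2 kcal/mol. In free energy, -61.3 kcal/mol is computed as the reaction energy of the methoxy member, -55.6 kcal/mol as that of the 2-pyridyl member, so that the methoxy member lies 5.7 kcal/mol lower. The 2-pyridyl member's reaction energy less the methoxy member's equals the energy of an exchange on paper, in which the 2-pyridyl member's reaction runs forwards and the methoxy member's backwards. The step from electronic energy to free energy changes the reaction energy of the methoxy member by +17.5 kcal/mol and that of the 2-pyridyl member by +17.0 kcal/mol; the difference reads +6.2 kcal/mol in electronic energy and +5.7 kcal/mol in free energy and so changes by 0.5 kcal/mol. For 545 pairs from 374 reactions of the class, one reaction energy shifts by 17.7 kcal/mol and a pair's difference by 0.7 kcal/mol (median sizes); in eight pairs out of ten the difference changes by 1.6 kcal/mol at most; ranking is possible in electronic energy for 468 pairs: in free energy the ranking comes out the same in 429, opposite in none, too close to call in 39; this pair is part of that count. If a further pair from the class is to be judged, no correction is applied: the difference in electronic energy is taken over in free energy, and eight times out of ten that misses by 1.6 kcal/mol or less; in 429 of the 468 ranked pairs the lower member stays the same; for a single reaction energy the median shift is 17.7 kcal/mol, two times the difference's 0.7 kcal/mol or more; what is measured is the change of the kind of energy, not the error of the harmonic treatment. This pair's own difference changes by 0.5 kcal/mol between the two settings, within the rule's 1.6 kcal/mol; in electronic energy as in free energy, the lower reaction energy belongs to the methoxy member.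

How often such an estimate holds was counted on some computed cases of the class; for further cases it may hold less often.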